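Which bonds have to be made and which have to be broken in `CC[N:2]=[N+:6]=[N-:5].C[C:3]#[C:1]c1ccccn1>>CC[n:2]1[n:6][n:5][c:3](C)[c:1]1-c1ccccn1`?

The step drawn here, read from left to right, is a 1,3-dipolar cycloaddition of an azide to an alkyne. Two bonds have to be made, N2-C1 and N5-C3, and none has to be broken. Take the azide first. It is ethyl azide, a chain of three nitrogens, N2, N6 and N5, with the ethyl group on N2. N6 carries the formal positive charge and N5 the formal negative charge, and N2 and N5 are the two ends of the chain. The alkyne has its triple bond between C1 and C3. C3 bears a methyl group. C1 bears a pyridine ring, joined through the ring carbon next to the ring nitrogen. The product carries no formal charge. Its new five-membered ring runs N2, N6, N5, C3, C1 and back to N2, with three nitrogens side by side and two carbons side by side. C1-C3 and N6-N5 are bonds of that ring. The ethyl group on N2 and the pyridine ring on C1 stand on neighbouring ring atoms.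

The barriers told here are electronic energies, all at B3LYP-D3(BJ)/def2-SVP; a barrier is counted from the separated molecules; the geometries are those optimised in the gas phase, and a solvent model enters by single-point energies on them. This step's barrier stands at 12.1 kcal/mol in the gas phase and at 14.3 kcal/mol in a conductor-like polarizable continuum model of toluene; that makes a shift of +2.2 kcal/mol. Taking the 486 counted steps of the class together, the median shift of the barrier is +1.1 kcal/mol; eight of ten lie between +0.6 kcal/mol and +1.7 kcal/mol; this step belongs to those counted and lies above that span. When a further step of the class is taken up, add 1.1 kcal/mol to the value in the gas phase, and the result estimates that step's barrier in the conductor-like model of toluene; that estimate has a margin of 0.6 kcal/mol, the span's greatest distance from the median; no error of a continuum model is in that margin, only the spread of the shift; the margin of this class is larger than half of its median shift (0.6 kcal/mol against 1.1 kcal/mol): in eight of ten counted steps the barrier shifts the same way, by +0.6 kcal/mol at one end and +1.7 kcal/mol at the other. For the step at hand, 12.1 kcal/mol plus 1.1 kcal/mol gives 13.2 kcal/mol, and the calculation in the conductor-like model of toluene has 14.3 kcal/mol, a distance of 1.1 kcal/mol, outside the margin; the barrier in the gas phase, left as it is, lies 2.2 kcal/mol from the value computed in the conductor-like model of toluene.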